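The forecaster could see two drawn structures, the list of bonds that change, and the question put to it. It could see no energy, no length and no bond order from any calculation.

What do the drawings show? The reactant is `[H]/N=[C:1](\C[CH:5]=[C:4](N)N)[NH2:2]`, an open chain in which C1 carries an imino nitrogen, the amino group N2 and a methylene group. That methylene group is joined to C5, and C5 is drawn with a double bond to C4, which bears two amino groups. The product is `[H]/N=[C:1]1\C[C@@H:5]1[C:4](N)(N)[NH2:2]`. In it C1, the methylene carbon and C5 make up a three-membered ring, and C4 carries three amino groups.

Which bonds must change to get from one drawing to the other? C1-C5 forms and closes the small ring. C4-N2 forms, and C1-N2 breaks, so the amino group moves from one carbon to the other. C4-C5 drops to a single bond. The reacting atoms C1, N2, C4 and C5 form a ring of four atoms at the transition state.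

How did the forecaster reason toward a barrier? The forecaster reasoned that C5 would attack C1 while N2 travels over to C4. It thought the two amino groups on C4 should ease the ring closure by steadying the positive charge expected there. Against this, the forecaster judged that the product would be the less stable end, and that moving an amino group through a constrained bridge should be costly. The forecaster argued that the nitrogen lone pair shares in the conjugated amidine system, so that cutting C1-N2 would add to the price. A demanding climb was therefore expected.

What look did it give the transition state? The forecaster expected the saddle point to be shifted toward the product side. It reasoned that C1-C5 should already be closing in. The forecaster pictured C1-N2 as stretched yet still attached, since it thought the moving nitrogen would have to stay bonded to something throughout.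

How long is the ring-closing contact at the saddle point? The optimised structure has C1-C5 measuring 1.71 Å at the transition state, against C1-C5 measuring 1.46 Å at the product end of the path. On this distance, the blind forecast of 2.05 Å for C1-C5 at the transition state is 0.34 Å longer than the calculated value.

And the bond that the amino group gives up? It starts with C1-N2 measuring 1.38 Å at the reactant end of the path, and the saddle point shows C1-N2 measuring 1.63 Å at the transition state. The forecast of 1.90 Å for C1-N2 is 0.27 Å longer than the calculated value. For the two bonds to nitrogen side by side, C1-N2 at the transition state, 1.63 Å, is longer than C4-N2, 1.57 Å.

How far have the bonds come? A word on definitions is needed here: charges are IAO charges and bond orders are Wiberg bond orders in the IAO basis, at B3LYP-D3(BJ)/def2-SVP. In these terms C1-C5 has covered 65% of the way to its product bond order at the transition state, and C4-N2 has covered 81% of the way to its product bond order. For the departing bond, C1-N2 has covered 41% of the way to its product bond order. Over all of them, the three forming and breaking bonds have made 63% of their change in bond order on average. As for where the saddle point lies along the way, the blind forecast that the transition state would be late holds: the transition state is late.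

How high is the climb? The convention comes before any energy: barriers are counted from the minimum at the reactant end of the path; unless something else is named they are given in electronic energy, in the gas phase, at ωB97M-V/def2-TZVP//B3LYP-D3(BJ)/def2-SVP. Between the two ends, the calculation finds a reaction energy in electronic energy between the minima at the two ends of the path at ωB97M-V/def2-TZVP//B3LYP-D3(BJ)/def2-SVP in the gas phase that comes to 32.0 kcal/mol. The saddle point stands at a barrier in electronic energy above the minimum at the reactant end of the path at ωB97M-V/def2-TZVP//B3LYP-D3(BJ)/def2-SVP in the gas phase that comes to 76.5 kcal/mol. Set against that number, the blind forecast of 47.0 kcal/mol for the barrier in electronic energy above the minimum at the reactant end of the path at ωB97M-V/def2-TZVP//B3LYP-D3(BJ)/def2-SVP in the gas phase lies 29.5 kcal/mol under the calculated value.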